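`O[C@H]1[C@@H]2[N:4]3[C@H:3]1[CH2:9][C@H:1]23`

The hydroxyl group sits on a ring carbon that is bonded directly to C3, and C3 is also bonded to N4 and to the methylene carbon C9. C9 links C3 to C1. C1 carries one hydrogen and is bonded to N4, to C9 and to a second unlabelled ring carbon, which is itself bonded to N4 and to the hydroxyl-bearing carbon. N4 carries no hydrogen: its three bonds go to C1, to C3 and to that unlabelled carbon. The cage holds three rings: a three-membered ring of N4, C1 and the unlabelled carbon, and two four-membered rings that share the bond C3-N4. The reaction as drawn is `O[C@H]1[C@@H]2[N:4]3[C@H:3]1[CH2:9][C@H:1]23>>O[C@H]1[C@@H]([CH:1]=[CH2:9])[N:4]=[CH:3]1`. Reading the two sides against each other, C9-C3 breaks and C1-N4 breaks. C1-C9 rises to a double bond, and C3-N4 rises to a double bond. Two bonds break here and none forms. C1 stays attached to the unlabelled carbon, so C1 and C9 appear as a vinyl group on that carbon. The four-membered ring of N4, C3 and the two unlabelled carbons stays in place, now with a carbon-nitrogen double bond, and the hydroxyl group stays on its carbon. C1, C9, C3 and N4 are the four atoms of the other four-membered ring, and C9-C3 and C1-N4 are opposite edges of it.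

Throughout, energies are given in electronic energy at B3LYP-D3(BJ)/def2-SVP in the gas phase, unless something else is named, and a barrier is counted from the minimum at the reactant end of the path. For the bonds, bond orders are Wiberg bond orders in the IAO basis. The bonds to look at on the path are C9-C3 and C1-N4. 3% into the stretch of the path in which the bonds change, the electronic energy at B3LYP-D3(BJ)/def2-SVP in the gas phase stands at 18.6 kcal/mol above the minimum at the reactant end of the path; C9-C3 is 1.58 Å long (bond order 0.98), C1-N4 is 1.81 Å long (0.86). Along the path the bonds change in one stage. Where on the path does the transition state lie? The transition state lies at 51% of the stretch of the path in which the bonds change. How far have the two breaking bonds changed there? The two breaking bonds have made 45% of their change in bond order at the transition state, on average: by that measure (under 40% early, over 60% late) it is central; where it lies on the way, in per cent of the stretch, is another measure. How high is this transition state? The calculation gives a barrier of 51.1 kcal/mol in electronic energy above the minimum at the reactant end of the path at B3LYP-D3(BJ)/def2-SVP in the gas phase. Beside it stands a barrier of 55.2 kcal/mol in electronic energy above the minimum at the reactant end of the path at ωB97M-V/def2-TZVP//B3LYP-D3(BJ)/def2-SVP in the gas phase. On the product side of the transition state, the bonds to look at are again C9-C3 and C1-N4. 97% into the stretch of the path in which the bonds change, the electronic energy at B3LYP-D3(BJ)/def2-SVP in the gas phase stands at 17.7 kcal/mol above the minimum at the reactant end of the path; C9-C3 is 2.38 Å long (bond order 0.07), C1-N4 is 2.25 Å long (0.06). At 97% of that stretch the path is not yet at its end: the energy there lies 32.5 kcal/mol above the minimum at the product end of the path. The step has a -14.8 kcal/mol reaction energy in electronic energy between the minima at the two ends of the path at B3LYP-D3(BJ)/def2-SVP in the gas phase.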